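A hydroxyl group and an amino group share one carbon, and a ketone stands next to an amide carbonyl, in the reaction `C[C:4](C(=O)N[CH:2](N)[OH:5])=[O:8]>>C[CH:4](C(=O)N[C:2](N)=[O:5])[OH:8]`.

A class here gathers steps in which the same bonds change; in this step a carbon-hydrogen bond forms, a hydrogen-oxygen bond forms, a carbon-hydrogen bond breaks, a hydrogen-oxygen bond breaks, a carbon-oxygen single bond becomes a double bond and a carbon-oxygen double bond becomes a single bond; its fellow members are steps that start from one molecule, from two public data sets, recomputed here. The class takes in which changing bonds share an atom and leaves out all else in a structure; in size the members go up to 10 non-hydrogen atoms.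

What is the reactant? It is an open chain: a methyl ketone whose carbonyl carbon C4 is joined to an amide carbonyl, with the amide nitrogen bonded to C2. C4 bears the methyl group and the doubly bonded O8. C2 bears H2, the amino group and the hydroxyl oxygen O5, and O5 bears H5.

Which bonds change? On one side, C2-H2 breaks and C4-H2 forms. On the other, O5-H5 breaks and O8-H5 forms. Between the heavy atoms, C2-O5 rises to a double bond and C4-O8 drops to a single bond.

Which atoms make up the ring at the saddle point? C2, H2, C4, O8, H5 and O5 form a ring of six atoms there.

What is new in the product? It has a secondary alcohol at C4, which bears the former H2 and the hydroxyl group of O8 and the former H5, and a urea carbonyl at C2, which bears O5 as its doubly bonded oxygen.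

The two barriers are taken from the minimum at the reactant end of the path; one level serves throughout, B3LYP-D3(BJ)/def2-SVP in the gas phase, for geometries and harmonic frequencies too; in this class one molecule passes through the saddle point. No vibration is ever at rest; what all of them keep at absolute zero is the zero-point energy, and its change enters the barrier. This step's barrier: 33.1 kcal/mol in electronic energy, 29.0 kcal/mol with zero-point energy; the correction is -4.1 kcal/mol. Counted over 76 of the class's steps, the correction has a median of -4.2 kcal/mol; the middle four fifths reach from -5.1 kcal/mol to -3.3 kcal/mol; the step told here lies inside that range. For a further step of the class: its electronic barrier less 4.2 kcal/mol, margin 0.9 kcal/mol: enough in at least four of five counted steps. For this step the median correction gives 28.9 kcal/mol, the computed barrier 29.0 kcal/mol: a gap of 0.1 kcal/mol, inside the margin.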